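Let us put `N#[C:8][CH2:7]/[C:9](N)=[CH:5]/N` on the board and read what sits where. C8 is the carbon of a cyano group, and it hangs on the methylene carbon C7. C7 is joined to C9, which carries an amino group, and C9 is double-bonded to C5, which carries a second amino group and one hydrogen. Next to it we draw the product, `N#[C:8][CH:5](N)[C:9](N)=[CH2:7]`. There the cyano group stands on C5, and C7 is a terminal methylene end.

So four bonds are in play. C5-C8 forms. C7-C8 breaks. C7-C9 rises to a double bond, and C9-C5 drops to a single bond. The reacting atoms C5, C8, C7 and C9 make a ring of four atoms at the transition state. The cyano group moves from one end of a three-carbon chain to the other, and both amino groups stay where they are.

What would one say from the drawings alone? The forecaster reasoned that a stretching C7-C8 bond would leave its electrons on the nitrile carbon, so that the three-carbon unit would become an allylic cation supported by the two amino groups. It thought the cyano group would then slide across as a cyanide-like unit in contact with that cation. The old bond should therefore be long before the new one has strength, and the whole change was expected to run along one continuous path. The forecaster judged the two ends to be close in energy, so the transition state should lie midway. The forecaster pictured the cost as that of bridging the nitrile and polarising the chain, and it thought the amino groups would moderate that cost.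

Now we walk the path, and we need conventions. For the energies, energies are given in electronic energy at B3LYP-D3(BJ)/def2-SVP in the gas phase, unless something else is named, and a barrier is counted from the minimum at the reactant end of the path. For the bonds, the bond orders are of Wiberg's kind, in the IAO basis.

We look at the two bonds to C8 near the reactant end: at 1% of the stretch of the path in which the bonds change the electronic energy at B3LYP-D3(BJ)/def2-SVP in the gas phase is 42.5 kcal/mol above the minimum at the reactant end of the path, with C5-C8 at 2.18 Å (bond order 0.11), C7-C8 at 1.48 Å (1.03).

Where is the top? In the calculation the saddle point stands as a 75.1 kcal/mol barrier in electronic energy above the minimum at the reactant end of the path at B3LYP-D3(BJ)/def2-SVP in the gas phase. Single points on the same geometries give a 75.4 kcal/mol barrier in electronic energy above the minimum at the reactant end of the path at ωB97M-V/def2-TZVP//B3LYP-D3(BJ)/def2-SVP in the gas phase. On the height, the blind forecast of 35.0 kcal/mol for the barrier in electronic energy above the minimum at the reactant end of the path at B3LYP-D3(BJ)/def2-SVP in the gas phase came out 40.1 kcal/mol too low.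

As for its place along the stretch, the transition state comes at 49% of the stretch of the path in which the bonds change. The blind forecast that the transition state would be central holds: judged by how far the bond changes have come, the transition state is central.

Which of the two bonds to C8 moves when? The calculation finds that C5-C8 reaches half of its change at 36% of the stretch of the path in which the bonds change, and C7-C8 reaches half of its change at 62% of that stretch. Now the sequence: the blind forecast that C7-C8 would change before C5-C8 along the path does not hold: along the path C7-C8 lags behind C5-C8.

We turn to the product end and look again at how C8 is attached: at 98% of the stretch of the path in which the bonds change the electronic energy at B3LYP-D3(BJ)/def2-SVP in the gas phase is 40.7 kcal/mol above the minimum at the reactant end of the path, with C5-C8 at 1.48 Å (bond order 1.00), C7-C8 at 2.21 Å (0.10).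

One question is left, the number of stages. The blind forecast that the path would run in one stage holds: along the path the bonds change in one stage.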